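The forecaster saw the two structures, the bonds that change, the level, the medium and what was asked, and it saw no energy, no length and no bond order from the calculation. The drawings were its whole material. The step drawn here, read from left to right, is a conjugate addition to a nitroalkene. Partner A is `O=[N+]([O-])c1ccc([S-:8])cc1`, which bears S8, and partner B is `[CH2:1]=[C:9](C)[N+:4](=O)[O-]`, which bears C1, N4 and C9.

In partner A, a six-membered aromatic ring carries S8 para to a nitro group, and S8 bears a formal negative charge. In partner B, the terminal methylene C1 is double-bonded to C9, and C9 also bears a methyl group and the nitro group through N4. As drawn, S8-C1 forms, C1-C9 drops to a single bond, C9-N4 rises to a double bond and the double bond from N4 to oxygen drops to a single bond. Each side of the step carries one net negative charge.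

The forecaster reasoned that the nitro group on the ring would draw on the sulfur lone pair and make S8 a weaker nucleophile. It expected this to raise the barrier somewhat. The forecaster reasoned that the nitro group of partner B should stabilise the developing carbanion, and that attack at C1 should be strongly activated. The forecaster argued that the entropy lost in bringing two molecules together should also enter the free-energy barrier. On the look of the transition state, the forecaster reasoned that a soft sulfur nucleophile should bond over a long distance, and that the alkene should accept charge readily. The transition state would then be reached with the forming S8-C1 bond still long, and the forecaster concluded that it would be early.

For the calculation itself, the level is ωB97M-V/def2-TZVP//B3LYP-D3(BJ)/ma-def2-SVP (with p functions on hydrogen) in a conductor-like polarizable continuum model of dimethyl sulfoxide and the energies are given in free energy (harmonic, 1 M), unless something else is named; a barrier is counted from the separated molecules; the geometries were optimised in that medium too. The climb from the two partners comes out as a barrier in free energy (harmonic, 1 M) above the separated molecules at ωB97M-V/def2-TZVP//B3LYP-D3(BJ)/ma-def2-SVP (with p functions on hydrogen) in a conductor-like polarizable continuum model of dimethyl sulfoxide that comes to 11.8 kcal/mol. The blind forecast of 12.0 kcal/mol for the barrier in free energy (harmonic, 1 M) above the separated molecules at ωB97M-V/def2-TZVP//B3LYP-D3(BJ)/ma-def2-SVP (with p functions on hydrogen) in a conductor-like polarizable continuum model of dimethyl sulfoxide lies 0.2 kcal/mol over the calculated value and counts as a hit. For the overall step, the calculation reports a reaction energy of 2.6 kcal/mol in free energy (harmonic, 1 M) between the separate, relaxed molecules of the two sides at ωB97M-V/def2-TZVP//B3LYP-D3(BJ)/ma-def2-SVP (with p functions on hydrogen) in a conductor-like polarizable continuum model of dimethyl sulfoxide.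

Turning to the partners at the saddle point, the electronic distortion energy of partner A at B3LYP-D3(BJ)/ma-def2-SVP (with p functions on hydrogen) in a conductor-like polarizable continuum model of dimethyl sulfoxide, 0.7 kcal/mol, is smaller than that of partner B, 11.0 kcal/mol. Next comes an electronic interaction energy of -14.9 kcal/mol between the two distorted partners at the transition state at B3LYP-D3(BJ)/ma-def2-SVP (with p functions on hydrogen) in a conductor-like polarizable continuum model of dimethyl sulfoxide.

For the distance between sulfur and carbon, the optimised saddle point has S8-C1 measuring 2.33 Å at the transition state. The forecast of 2.50 Å for S8-C1 is 0.17 Å longer than the calculated value. The path closes with S8-C1 measuring 1.86 Å at the product end of the path.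

The remaining question concerns the electronic structure of the saddle point. Bond orders are Wiberg bond orders in the IAO basis and charges are IAO charges, at B3LYP-D3(BJ)/ma-def2-SVP (with p functions on hydrogen). Between the partners, partner A has given up 0.51 e of charge at the transition state, and partner B has taken up 0.51 e of charge at the transition state. Three of the changing bonds appear in the calculation with an S8-C1 bond order of 0.49 at the transition state, a C9-N4 bond order of 1.20 and a C1-C9 bond order of 1.38. S8-C1 stands at 49% of its change in bond order. The blind forecast that the transition state would be early does not hold: this is a central transition state.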